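I look at what is drawn before anything else. One partner is the azide `CS(=O)(=O)[N:3]=[N+:2]=[N-:5]`, the same in all four reactions. Its chain runs N3, N2, N5. N3 bears the methylsulfonyl group, N2 sits in the middle, and N5 is the free end of the chain. The other partner is an alkyne. In the ethyl member it is `CC#CCC`, and I write the labelled reaction as `CS(=O)(=O)[N:3]=[N+:2]=[N-:5].CC[C:9]#[C:8]C>>CC[c:9]1[n:3](S(C)(=O)=O)[n:2][n:5][c:8]1C`.

C8 bears a methyl group in every member. C9 bears the group that varies, and that is the one place where the members differ. The bromo member has `CC#CBr`, the methoxy member has `CC#COC`, and the hydroxymethyl member has `CC#CCO`.

Now the bonds. N3-C9 forms and N5-C8 forms, in all four members. I commit to that: two new bonds, and N3, N2, N5, C8 and C9 end up in one five-membered ring. The product of the ethyl member is `CC[c:9]1[c:8](C)[n:5][n:2][n:3]1S(C)(=O)=O`. C9 is joined to N3 in that ring, so the varied group ends on the carbon beside the sulfonyl-bearing nitrogen. C8 is joined to N5, so the methyl group sits next to N5.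

I sort the members by the atom bonded to C9. Ethyl and hydroxymethyl put a carbon there, a methylene in both. Past that methylene, ethyl ends in a methyl group and hydroxymethyl in a hydroxyl group. Methoxy puts an oxygen on C9. Bromo puts a bromine on C9. That gives me three groups by the attached atom.

Before any number, I want the reasoning that the structures alone allowed. The forecaster reasoned that the sulfonyl group would make the azide strongly electron-poor. It thought that the barrier should depend mainly on how electron-rich the alkyne was. The forecaster expected that the methoxy oxygen would push electron density onto C8 and that N5 would attack that carbon. It judged that the methoxy member would have the lowest barrier. The forecaster thought that ethyl and hydroxymethyl would have similar size and only weak electronic influence. It reasoned that the hydroxyl could lean toward a sulfonyl oxygen and bring some stabilisation. It judged that the hydroxymethyl member would therefore stand below the ethyl member. The forecaster expected that the large bromo group would get in the way beside N3 and that it would drain electron density from the alkyne. It judged that the bromo member would have the highest barrier.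

Now I need energies. What follows is electronic energy at ωB97M-V/def2-TZVP on geometries from B3LYP-D3(BJ)/def2-SVP in the gas phase, with each barrier counted from the separated molecules, wherever nothing else is named.

Barrier heights come next, for all four members at once. The blind forecast that the barriers would rise in the order the methoxy member, the hydroxymethyl member, the ethyl member and the bromo member holds as far as the calculation tells them apart: in rising order of the barrier in electronic energy above the separated molecules at ωB97M-V/def2-TZVP//B3LYP-D3(BJ)/def2-SVP in the gas phase: the methoxy member, 14.9 kcal/mol, and the hydroxymethyl member, 15.3 kcal/mol, about the same; the ethyl member, 19.3 kcal/mol; the bromo member, 24.0 kcal/mol.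

The spread deserves a figure of its own. I write down a range of 9.1 kcal/mol between the lowest and the highest value of the barrier in electronic energy above the separated molecules at ωB97M-V/def2-TZVP//B3LYP-D3(BJ)/def2-SVP in the gas phase in the series. Beside it I put a range of 11.2 kcal/mol between the lowest and the highest value of the barrier in electronic energy above the separated molecules at B3LYP-D3(BJ)/def2-SVP in the gas phase in the series.

Which quantity moves along with these barriers? I take one at a time, and I start inside the transition state. I need a measure there. By bond order is meant the Wiberg bond order in the IAO basis, at B3LYP-D3(BJ)/def2-SVP. The transition state is early in all four members.

I take N3-C9 now, all four members at once. In rising order of the share of its change in bond order that N3-C9 has made at the transition state: the methoxy member, 10%; the ethyl member, 18%, and the hydroxymethyl member, 18%, and the bromo member, 21%, about the same.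

Then N5-C8, member by member. N5-C8 has made 24% of its change in bond order at the transition state of the ethyl member, and N5-C8 has made 24% of its change in bond order at the transition state of the hydroxymethyl member. N5-C8 has made 23% of its change in bond order at the transition state of the bromo member, and N5-C8 has made 28% of its change in bond order at the transition state of the methoxy member.

I set the two forming bonds against each other in the bromo member. N5-C8 and N3-C9 are about equally far along at the transition state of the bromo member. I do the same for the methoxy member. At the transition state of the methoxy member, N3-C9 is less advanced than N5-C8.

How evenly do the two forming bonds change across the series? In rising order of the synchronicity at the transition state: the methoxy member, 0.54; the ethyl member, 0.85, and the hydroxymethyl member, 0.86, about the same; the bromo member, 0.96.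

I leave the transition state and go to the two ends of the reaction, the separate molecules and the ring. Now the reaction energies. In rising order of the reaction energy in electronic energy between the separate, relaxed molecules of the two sides at ωB97M-V/def2-TZVP//B3LYP-D3(BJ)/def2-SVP in the gas phase: the methoxy member, -69.3 kcal/mol; the hydroxymethyl member, -67.5 kcal/mol; the ethyl member, -65.5 kcal/mol; the bromo member, -64.3 kcal/mol.

Does the reaction energy go along with the barrier here?

Among the four members, in every pair that differs in both, the lower barrier in electronic energy above the separated molecules at ωB97M-V/def2-TZVP//B3LYP-D3(BJ)/def2-SVP in the gas phase goes with the lower reaction energy between the separate, relaxed molecules of the two sides.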